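Seeing `CC(=O)Nc1nc(C)c(-c2cnc([S@:1]([CH2:5][CH:7]=[CH2:9])=[O:6])o2)s1>>s1c(nc(c1-c1oc(nc1)[S:1][O:6][CH2:9][CH:7]=[CH2:5])C)NC(C)=O`, the forecaster thought of a single cyclic transition state.

In kind, the step is a [2,3]-sigmatropic shift of an allyl sulfoxide.

What can be read off the drawing? In the reactant S1 bears O6, a ring carbon and an allyl chain joined through C5, and C7 and C9 make the double bond of that chain. Between the two sides C9-O6 forms and C5-S1 breaks. S1-O6 becomes a single bond, C7-C5 becomes a double bond and C9-C7 falls to a single bond. The thiazole ring and its acetamide group appear unchanged on both sides.

How high should the barrier be? The forecaster reasoned that no charge separation beyond the existing polarity of the sulfur-oxygen bond would need to develop. It reasoned that the partly delocalized allyl fragment should keep the barrier down. The forecaster argued that the electron-poor ring carbon between nitrogen and oxygen in the oxazole should stabilize the developing sulfenate sulfur. It expected this to lower the barrier slightly against a simple aryl sulfoxide. The forecaster judged the thiazole and acetamide groups too remote to have much effect. It reasoned that no substituent on either allyl terminus would add a penalty. The forecaster inferred a single figure for the barrier from these points.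

How far should the two bonds stretch? The forecaster reasoned that long, soft sulfur bonds would let C5-S1 stretch well beyond its normal length at the transition state. The forecaster expected C9-O6 to stay well above its final length there. It pictured a loose, somewhat allyl-like transition state.

Now the calculation. A neural network potential named OrbMol v2 provided both geometries and energies. The measure is gas-phase electronic energy, from the starting minimum. The drawn step comes with a -3.1 kcal/mol reaction energy between the two end minima. The forward climb comes out as a 22.6 kcal/mol barrier. The blind forecast of 20.5 kcal/mol for the barrier was 2.1 kcal/mol too low. The path began from one starting conformer.

What do the changing bonds look like at the saddle point? GFN2-xTB yielded the bond orders, of Wiberg's kind. The two bonds drawn as forming and breaking show a bond order of 0.34 for C9-O6 in the transition structure and a bond order of 0.36 for C5-S1. Beside them stand a bond order of 1.62 for S1-O6, a bond order of 1.49 for C7-C5 and a bond order of 1.45 for C9-C7.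

And the lengths of the two bonds? The reactant has C5-S1 measuring 1.84 Å at the start of the path, and the saddle point shows C5-S1 measuring 2.40 Å in the transition structure. The forecast of 2.35 Å for C5-S1 came out 0.05 Å too short. On the other bond, the product has C9-O6 at 1.44 Å at the product end, and the saddle point shows a C9-O6 distance of 2.01 Å in the transition state. The guess of 2.10 Å for C9-O6 came out 0.09 Å too long. The potential imitates ωB97M-V in def2-TZVPD. To match DFT on like steps, the energy of the saddle point was lowered by three tenths of a kcal/mol. The sign of the gas-phase reaction energy is no guide to solution, where an allylic sulfoxide is as a rule favoured over its sulfenate, though less so with an electron-poor ring on sulfur.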